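Start with what sits around the reacting atoms in `O=C1CC[N+:5](=[CH2:2])[N-:1]1.C1CC1[CH:9]=[CH2:6]>>O=C1CC[N:5]2[CH2:2][C@H:9](C3CC3)[CH2:6][N:1]12`: N1 has the formal negative charge and is bonded straight to the ring carbonyl carbon, and N5 has the formal positive charge and holds C2, a methylene end, by a double bond. On the alkene, C9 bears a cyclopropyl group and one hydrogen, and C6 is a methylene end. The step drawn here, read from left to right, is a 1,3-dipolar cycloaddition of an azomethine imine to an alkene.

The left-hand molecule `[CH2:2]=[N+:5]1CCC(=O)[N-:1]1` is a five-membered ring made up of two nitrogens, a carbonyl carbon and two methylene carbons. Its partner `[CH2:6]=[CH:9]C1CC1` is vinylcyclopropane. The product `O=C1CC[N:5]2[CH2:2][C@H:9](C3CC3)[CH2:6][N:1]12` is a neutral compound with two five-membered rings that share one nitrogen-nitrogen bond. Two bonds are new on the product side: C2-C9 and N1-C6. C2-N5 drops to a single bond, and C9-C6 drops to a single bond. N1 now has three single bonds, to the carbonyl carbon, N5 and C6. C2 and C6 are both methylene groups of the new ring. C9 sits between them with its cyclopropyl group and hydrogen, and it is drawn with one defined configuration.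

Electronic energies in the gas phase are used throughout; one set of geometries, optimised at B3LYP-D3(BJ)/def2-SVP, serves both levels; by reaction energy is meant the difference between the separate, relaxed molecules of the two sides. For this step the calculation gives a reaction energy of -41.3 kcal/mol at M06-2X/def2-TZVP and of -44.5 kcal/mol at ωB97M-V/def2-TZVP; that is a shift of -3.2 kcal/mol. Over 238 counted steps of this class, the same change of level shifts the reaction energy by -2.9 kcal/mol in the median, by -3.4 kcal/mol to -2.3 kcal/mol in eight of ten; this step is among those counted and lies inside that span. For a further step in this class, the class's rule gives its reaction energy at ωB97M-V/def2-TZVP as the one at M06-2X/def2-TZVP less 2.9 kcal/mol, allowing 0.6 kcal/mol (how far the span above reaches from its median); the margin is on the shift between the two levels alone, not on how accurate either level is. Applied to this step, the rule turns -41.3 kcal/mol into -44.2 kcal/mol (less 2.9 kcal/mol); at ωB97M-V/def2-TZVP the calculation gives -44.5 kcal/mol, 0.3 kcal/mol away, inside the margin.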